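`COC(=O)O[C:6]1=[CH:8][CH:3]=[CH:2][C@H:7]1[SiH3:1]`

The bond to be made is Si1-C2 and the bond to be broken is Si1-C7, in the labelled reaction `COC(=O)O[C:6]1=[CH:8][CH:3]=[CH:2][C@H:7]1[SiH3:1]>>COC(=O)O[C:6]1=[CH:7][C@H:2]([SiH3:1])[CH:3]=[CH:8]1`. The step drawn here, read from left to right, is a [1,5]-sigmatropic shift of a silyl group around a cyclopentadiene ring. The reactant is a five-membered carbon ring with two double bonds and one saturated ring carbon. Reading round the ring gives C6, C8, C3, C2 and C7, and a bond from C7 to C6 closes it. The two double bonds as drawn are C6-C8 and C2-C3. The saturated carbon is C7, which carries one hydrogen and the silyl group, whose silicon atom Si1 holds three hydrogens. C7 has C2 and C6 as its ring neighbours. C2 carries one hydrogen and is the atom that receives the silyl group. C6 carries no hydrogen: it bears a methyl carbonate group, joined to the ring through an oxygen atom, with a carbonyl carbon and then a methoxy group beyond that oxygen. C3 and C8 each carry one hydrogen.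

The silyl group thus moves from C7 to its ring neighbour C2, and Si1 stays the atom that binds the ring carbon in both structures. The ring stays closed, and the product has the five-membered ring as well. Four ring bonds change in the same step. C7-C6 rises to a double bond, and C3-C8 rises to a double bond. C2-C3 drops to a single bond, and C8-C6 drops to a single bond. In the product C2 is the saturated carbon, with one hydrogen and the silyl group, and C7 is a ring carbon of a double bond, with one hydrogen. The methyl carbonate group stays on C6 throughout. In the reactant the silyl group sits on a direct neighbour of C6; in the product C7 stands between C6 and the silyl-bearing C2. How high is the path of the silyl group from C7 to C2, and how far have the two bonds at silicon come at its saddle point?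

Energies are electronic, at B3LYP-D3(BJ)/def2-SVP in the gas phase, counted from the minimum at the reactant end of the path; how far a bond has come means the share made of its change in Wiberg bond order between the path's two ends. 14.1 kcal/mol up to the saddle point, -1.4 kcal/mol from end to end of the path. The saddle point has Si1-C2 at 2.17 Å (bond order 0.42) and Si1-C7 at 2.16 Å (bond order 0.42). 50%: so far, on the mean, the two forming and breaking bonds have come at the saddle point; over 152 steps of the class, computed alike, the median is 51%, and the middle eight tenths run from 49% to 54%: this step lies at the lower edge of that span. These steps split at their median reaction energy, +1.4 kcal/mol: the half with the lower reaction energies has its saddle points at a median of 50%, the other half at 52%: in this class the bonds have come less far at the saddle points of the steps with the lower reaction energies; this step is of the half with the lower reaction energies. Over 87 classes computed alike the classes' saddle points lie at a median of 27% in the most downhill third of the classes, by their median reaction energies (-107.9 kcal/mol to -31.5 kcal/mol), of 39% in the middle third and of 51% in the third at the uphill end (-9.5 kcal/mol to +39.7 kcal/mol); this step's class, at +1.4 kcal/mol, stands in the last third; for related steps textbooks know this direction, the more downhill the earlier the saddle point, as the Hammond postulate.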